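`C[Si](C)(C)[N:4]=[N+:7]=[N-:9].c1cc([C:2]#[CH:5])ccn1>>C[Si](C)(C)[n:4]1[n:7][n:9][cH:5][c:2]1-c1ccncc1`

`N#CC[N:4]=[N+:7]=[N-:9].c1cc([C:2]#[CH:5])ccn1>>N#CC[n:4]1[n:7][n:9][cH:5][c:2]1-c1ccncc1`

One class holds both reactions shown: taken from left to right as drawn, either one is a 1,3-dipolar cycloaddition of an azide to an alkyne.

Both the trimethylsilyl member and the cyanomethyl member have the same alkyne on the left-hand side: a pyridine ring that carries a terminal triple bond at the carbon opposite its ring nitrogen, with C2 bound to the ring and C5 bearing the terminal hydrogen. Beside it stands an azide, the chain N4, N7, N9, with a formal positive charge on N7 and a formal negative charge on N9. The right-hand side of each member is a single molecule, a triazole: a five-membered ring of N4, N7, N9, C5 and C2. Two bonds are new there: N4-C2 and N9-C5 form. Gone are the triple bond between C2 and C5, the cumulated double bonds of the azide chain and the two formal charges; C2-C5 and N7-N9 are now bonds of the ring.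

The one group that is changed is the group on N4. In the trimethylsilyl member it is a silicon atom bearing three methyl groups, bound directly to N4. In the cyanomethyl member it is a methylene carbon, bound directly to N4 and bearing the cyano group. On each side this group sits on an atom whose bonds change: on the left on the azide nitrogen N4, on the right on the ring nitrogen N4, next to C2, which carries the pyridine ring.

Reaction energies are ranked with their signs, the more negative being the lower, and not ranked at 1.0 kcal/mol or less apart; the four reaction energies are electronic energies, computed for the gas phase; either member's reaction energy is a difference between the separate, relaxed molecules of the two sides: right-hand side less left-hand side; structures are not part of the comparison: reactants and products are those optimised at B3LYP-D3(BJ)/def2-SVP for both levels.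

The reaction energies at M06-2X/def2-TZVP are -61.9 kcal/mol (the trimethylsilyl member) and -69.5 kcal/mol (the cyanomethyl member): a difference of 7.6 kcal/mol, and the cyanomethyl member lies lower.

The trimethylsilyl member has a reaction energy of -66.0 kcal/mol at ωB97M-V/def2-TZVP, the cyanomethyl member one of -72.9 kcal/mol: the cyanomethyl member is lower in reaction energy by 6.9 kcal/mol.

The difference, the cyanomethyl member's reaction energy less the trimethylsilyl member's, is what a formal exchange would cost or give: the cyanomethyl member's reaction forwards together with the trimethylsilyl member's backwards.

As the level changes, the trimethylsilyl member's reaction energy shifts by -4.1 kcal/mol, the cyanomethyl member's by -3.4 kcal/mol: the difference goes from -7.6 kcal/mol to -6.9 kcal/mol, a change of 0.7 kcal/mol.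

The count for this class covers 697 pairs built from 504 reactions: the median sizes are 3.5 kcal/mol for the shift of a reaction energy and 0.2 kcal/mol for the change of a difference; in eight pairs out of ten the change stays at 0.4 kcal/mol or less; a lower member is named at M06-2X/def2-TZVP in 469 pairs; at ωB97M-V/def2-TZVP that member stays lower in 432, gives way in none, and the call is too close in 37; the pairs counted for the class include this pair.

If a further pair from the class is to be judged, take the difference at ωB97M-V/def2-TZVP to be its value at M06-2X/def2-TZVP: within 0.4 kcal/mol of that value eight times out of ten; in 432 of the 469 ranked pairs the lower member stays the same; for a single reaction energy the median shift is 3.5 kcal/mol: at least twice a difference's 0.2 kcal/mol; whether either level is right in itself, these counts do not say.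

Carried over unchanged, this pair's difference would be off by 0.7 kcal/mol, outside the 0.4 kcal/mol allowed; and the cyanomethyl member keeps the lower reaction energy from M06-2X/def2-TZVP to ωB97M-V/def2-TZVP.

How often such an estimate holds was counted on some computed cases of the class; for further cases it may hold less often.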